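Student: How far does the barrier of this cycloaddition differ from one level of theory to another?

Tutor: Let us begin with the two molecules as drawn, `[CH:5]#[N+:7][CH2-:1]` and `C[C:9](C)=[CH2:4]`. In the three-atom partner a positively charged N7 stands between C5, which carries one hydrogen, and the methylene carbon C1, which carries the negative charge. In the alkene, C9 bears two methyl groups and C4 is a plain methylene end. The product is `C[C:9]1(C)[CH:5]=[N:7][CH2:1][CH2:4]1`, a five-membered ring. To reach it, two bonds form: C5-C9 is a new bond at the carbon with the two methyl groups, and C1-C4 is a new bond between the two methylene carbons. The double bond C9-C4 drops to a single bond, and the triple bond C5-N7 to a double bond, in the same step.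

Now the energies need a convention: the level is B3LYP-D3(BJ)/def2-SVP in the gas phase and the energies are given in electronic energy, unless something else is named; a barrier is counted from the separated molecules. The saddle point and the minima on both sides were optimised there, and every other level is a single point on those structures. How does the barrier respond when the level is exchanged? How does the reaction energy respond?

The shifts come before the barriers themselves, one level after another. Taking away the dispersion term of the starting level, going from B3LYP-D3(BJ)/def2-SVP to B3LYP/def2-SVP//B3LYP-D3(BJ)/def2-SVP, in electronic energy in the gas phase, raises the barrier, counted from the separated molecules, by 6.2 kcal/mol. For the next level, going from B3LYP-D3(BJ)/def2-SVP to M06-2X/6-31G(d)//B3LYP-D3(BJ)/def2-SVP, in electronic energy in the gas phase, moves the barrier, counted from the separated molecules, by 0.1 kcal/mol, which counts as about the same. Then, going from B3LYP-D3(BJ)/def2-SVP to PBE0-D3(BJ)/def2-SVP//B3LYP-D3(BJ)/def2-SVP, in electronic energy in the gas phase, moves the barrier, counted from the separated molecules, by 1.0 kcal/mol, which counts as about the same. For the range-separated pair, going from B3LYP-D3(BJ)/def2-SVP to ωB97X-D/def2-SVP//B3LYP-D3(BJ)/def2-SVP, in electronic energy in the gas phase, raises the barrier, counted from the separated molecules, by 2.3 kcal/mol, and going from B3LYP-D3(BJ)/def2-SVP to ωB97M-V/def2-TZVP//B3LYP-D3(BJ)/def2-SVP, in electronic energy in the gas phase, raises the barrier, counted from the separated molecules, by 2.6 kcal/mol.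

With the shifts told, here are the barriers side by side: keeping the structures of the saddle point and of the minima on both sides as B3LYP-D3(BJ)/def2-SVP gave them, the barrier in electronic energy above the separated molecules in the gas phase is 7.8 kcal/mol at B3LYP-D3(BJ)/def2-SVP, 14.0 kcal/mol at B3LYP/def2-SVP, 7.9 kcal/mol at M06-2X/6-31G(d), 6.9 kcal/mol at PBE0-D3(BJ)/def2-SVP, 10.5 kcal/mol at ωB97M-V/def2-TZVP and 10.1 kcal/mol at ωB97X-D/def2-SVP.

The reaction energies get a paragraph of their own. At the geometry's own level the calculation finds a reaction energy in electronic energy between the separate, relaxed molecules of the two sides at B3LYP-D3(BJ)/def2-SVP in the gas phase that comes to -67.8 kcal/mol. The single point beside it has a reaction energy in electronic energy between the separate, relaxed molecules of the two sides at B3LYP/def2-SVP//B3LYP-D3(BJ)/def2-SVP in the gas phase that comes to -61.6 kcal/mol. Next stand a reaction energy in electronic energy between the separate, relaxed molecules of the two sides at M06-2X/6-31G(d)//B3LYP-D3(BJ)/def2-SVP in the gas phase that comes to -78.3 kcal/mol and a reaction energy in electronic energy between the separate, relaxed molecules of the two sides at PBE0-D3(BJ)/def2-SVP//B3LYP-D3(BJ)/def2-SVP in the gas phase that comes to -77.9 kcal/mol. The remaining two levels yield a reaction energy in electronic energy between the separate, relaxed molecules of the two sides at ωB97X-D/def2-SVP//B3LYP-D3(BJ)/def2-SVP in the gas phase that comes to -76.9 kcal/mol and a reaction energy in electronic energy between the separate, relaxed molecules of the two sides at ωB97M-V/def2-TZVP//B3LYP-D3(BJ)/def2-SVP in the gas phase that comes to -74.3 kcal/mol.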